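Let us put the two starting structures on the board: the dipole `c1ccc([N+:1](=[CH2:4])[O-:2])cc1` and the alkene `C[C:8](C(F)(F)F)=[CH2:5]`. In the dipole, C4 is the methylene end, N1 carries the phenyl ring and O2 is the oxygen end. In the alkene, C5 is the unsubstituted methylene end, while C8 carries the methyl and the trifluoromethyl group. Both ends of the dipole have to find an alkene carbon, and we can pair them in two ways.

One pairing joins the substituted carbon to carbon: `c1ccc([N+:1](=[CH2:4])[O-:2])cc1.C[C:8](C(F)(F)F)=[CH2:5]>>C[C@:8]1(C(F)(F)F)[CH2:4][N:1](c2ccccc2)[O:2][CH2:5]1`. Here C4-C8 forms and O2-C5 forms, and we arrive at `C[C@@]1(C(F)(F)F)CON(c2ccccc2)C1`. The other pairing joins the substituted carbon to oxygen: `c1ccc([N+:1](=[CH2:4])[O-:2])cc1.C[C:8](C(F)(F)F)=[CH2:5]>>C[C@@:8]1(C(F)(F)F)[O:2][N:1](c2ccccc2)[CH2:4][CH2:5]1`. Here C4-C5 forms and O2-C8 forms, and we arrive at `C[C@:8]1(C(F)(F)F)[CH2:5][CH2:4][N:1](c2ccccc2)[O:2]1`. Each product holds a five-membered ring of N1, O2 and three carbons. One has O2 bonded to the methylene C5, with C8 between C4 and C5; the other has O2 bonded to C8, with C4 bonded to C5. In both pairings C4-N1 drops to a single bond, and the alkene bond C5-C8 drops to a single bond.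

Each pairing then comes in two shapes, exo and endo, named by the methyl group. The two shapes of one pairing end in the same drawn product, and only the name of the shape differs. That leaves us four paths, and in each of them the reacting atoms form a ring of five atoms at the transition state. What do we want to know? How long are the two new bonds at each transition state, and how far have they come? How high is each barrier? Can the four barriers be told apart?

We need one convention for the bonds. Bond orders are Wiberg bond orders in the IAO basis, at B3LYP-D3(BJ)/def2-SVP.

We begin with the pairing that joins C4 to C8, in its exo shape. The optimised structure has C4-C8 at 2.23 Å and O2-C5 at 2.09 Å at the transition state of the exo substituted carbon at carbon path. C4-C8 stands at 36% of its change in bond order, and O2-C5 stands at 37% of its change in bond order. Now the height of this saddle point, and one convention for all the heights to come. Unless something else is named, barriers are counted from the separated molecules and given in electronic energy, in the gas phase, at ωB97M-V/def2-TZVP//B3LYP-D3(BJ)/def2-SVP. This path has a barrier on the exo substituted carbon at carbon path of 8.0 kcal/mol in electronic energy above the separated molecules at ωB97M-V/def2-TZVP//B3LYP-D3(BJ)/def2-SVP in the gas phase.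

We keep the pairing and take its endo shape, with the same questions in the same order. Its transition state has C4-C8 at 2.23 Å and O2-C5 at 2.10 Å at the transition state of the endo substituted carbon at carbon path. C4-C8 stands at 36% of its change in bond order, and O2-C5 stands at 37% of its change in bond order. This path shows a barrier on the endo substituted carbon at carbon path of 8.3 kcal/mol in electronic energy above the separated molecules at ωB97M-V/def2-TZVP//B3LYP-D3(BJ)/def2-SVP in the gas phase.

We turn to the pairing that joins C4 to C5, in its endo shape. The calculation finds C4-C5 at 2.17 Å and O2-C8 at 2.24 Å at the transition state of the endo substituted carbon at oxygen path. C4-C5 stands at 38% of its change in bond order, and O2-C8 stands at 27% of its change in bond order. This path comes to a barrier on the endo substituted carbon at oxygen path of 7.8 kcal/mol in electronic energy above the separated molecules at ωB97M-V/def2-TZVP//B3LYP-D3(BJ)/def2-SVP in the gas phase.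

Its exo shape is the last one we draw. The optimised structure has C4-C5 at 2.17 Å and O2-C8 at 2.23 Å at the transition state of the exo substituted carbon at oxygen path. C4-C5 stands at 38% of its change in bond order, and O2-C8 stands at 27% of its change in bond order. This path has a barrier on the exo substituted carbon at oxygen path of 7.1 kcal/mol in electronic energy above the separated molecules at ωB97M-V/def2-TZVP//B3LYP-D3(BJ)/def2-SVP in the gas phase.

Now we set the four side by side. Across them we have a range of 1.2 kcal/mol between the lowest and the highest value of the barrier in electronic energy above the separated molecules at ωB97M-V/def2-TZVP//B3LYP-D3(BJ)/def2-SVP in the gas phase in the series. Within the oxygen pairing, the barrier in electronic energy above the separated molecules at ωB97M-V/def2-TZVP//B3LYP-D3(BJ)/def2-SVP in the gas phase of the exo substituted carbon at oxygen path and that of the endo substituted carbon at oxygen path lie 0.7 kcal/mol apart, which counts as about the same. The exo substituted carbon at oxygen path and the endo substituted carbon at oxygen path lie too close to name a winner. Crossing from one pairing to the other, the barrier in electronic energy above the separated molecules at ωB97M-V/def2-TZVP//B3LYP-D3(BJ)/def2-SVP in the gas phase on the exo substituted carbon at carbon path, 8.0 kcal/mol, and that on the endo substituted carbon at oxygen path, 7.8 kcal/mol, are about the same. A second crossing gives us this: the barrier in electronic energy above the separated molecules at ωB97M-V/def2-TZVP//B3LYP-D3(BJ)/def2-SVP in the gas phase on the endo substituted carbon at oxygen path, 7.8 kcal/mol, and that on the endo substituted carbon at carbon path, 8.3 kcal/mol, are about the same. One comparison remains, between the endo path of the carbon pairing and the exo path of the oxygen pairing: the barrier in electronic energy above the separated molecules at ωB97M-V/def2-TZVP//B3LYP-D3(BJ)/def2-SVP in the gas phase on the endo substituted carbon at carbon path, 8.3 kcal/mol, is higher than that on the exo substituted carbon at oxygen path, 7.1 kcal/mol.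

Where do these saddle points stand on the way from the starting structures to the products? The transition state is early in all four paths. Within the carbon pairing, are the two new bonds equally far along? O2-C5 and C4-C8 are about equally far along at the transition state of the exo substituted carbon at carbon path, and at the transition state of the endo substituted carbon at carbon path, O2-C5 and C4-C8 are about equally far along.

That leaves the far side of the board, the products. In rising order of the reaction energy in electronic energy between the separate, relaxed molecules of the two sides at ωB97M-V/def2-TZVP//B3LYP-D3(BJ)/def2-SVP in the gas phase: the endo substituted carbon at oxygen path, -40.0 kcal/mol, and the exo substituted carbon at oxygen path, -40.0 kcal/mol, and the endo substituted carbon at carbon path, -39.4 kcal/mol, and the exo substituted carbon at carbon path, -39.2 kcal/mol, about the same.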